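What changes at the reacting atoms of the step `C[C:5]#[N+:8][S-:2].C[C:7](C)=[CH:4]c1ncco1>>C[C:5]1=[N:8][S:2][C:7](C)(C)[C@@H:4]1c1ncco1`, and what barrier does that step have?

In the nitrile sulfide `C[C:5]#[N+:8][S-:2]`, C5 carries a methyl group and is joined by a triple bond to N8, and N8 carries S2; the formal charges are plus on N8 and minus on S2. In the alkene `C[C:7](C)=[CH:4]c1ncco1`, C7 carries two methyl groups, and C4 carries one hydrogen and the oxazole ring, attached through the ring carbon that stands between its nitrogen and its oxygen. The step drawn here, read from left to right, is a 1,3-dipolar cycloaddition of a nitrile sulfide to an alkene.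

The chain C5, N8, S2 offers its two ends, C5 and S2, with N8 in the middle. The alkene offers C4 and C7, joined by the double bond. Two bonds form: C5-C4 joins the nitrile carbon to the alkene carbon that bears the oxazole ring, and S2-C7 joins the sulfur to the alkene carbon that bears the two methyl groups. C4-C7 drops to a single bond. C5-N8, a triple bond as drawn on the left, is a double bond on the right. The oxazole ring and the three methyl groups keep all their bonds.

New in `C[C:5]1=[N:8][S:2][C:7](C)(C)[C@@H:4]1c1ncco1` is a five-membered ring of C5, N8, S2, C7 and C4. In it, C5 bears the methyl group, and C4 bears its hydrogen and the oxazole ring and is now a stereocentre. C7 bears its two methyl groups and the sulfur, and both N8 and S2 are neutral as drawn.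

Both barriers are electronic energies in the gas phase, counted from the separated molecules, on geometries from B3LYP-D3(BJ)/def2-SVP. +3.1 kcal/mol: by so much this step's barrier moves from B3LYP-D3(BJ)/def2-SVP, 6.2 kcal/mol, to B3LYP-D3(BJ)/def2-TZVP, 9.3 kcal/mol. The class's own record, 453 steps computed alike: a median move of +3.0 kcal/mol, eight of ten from +2.2 kcal/mol to +4.1 kcal/mol: this step lies inside that span. The barrier at B3LYP-D3(BJ)/def2-SVP with the class's median added came within 1.1 kcal/mol of the barrier at B3LYP-D3(BJ)/def2-TZVP in eight of ten or more of these steps: allow for as much on a next step of the class. Held against this step: the sum, 9.2 kcal/mol, lies 0.1 kcal/mol from the barrier at B3LYP-D3(BJ)/def2-TZVP, 9.3 kcal/mol: inside the allowance.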